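Start with what is on the page: `[H]/N=[CH:4]/[O:2][CH:1](C)[OH:5]`. C1 carries a methyl group, a hydrogen, the hydroxyl oxygen O5 and the bridging oxygen O2, so C1 is a hemiacetal carbon. O2 links C1 to C4. C4 carries one hydrogen and a double bond to a nitrogen that has a hydrogen of its own. The two oxygens are the atoms to watch: O2 is bound to both carbons, while O5 is bound to C1 alone. The reaction as drawn is `[H]/N=[CH:4]/[O:2][CH:1](C)[OH:5]>>C[CH:1]=[O:2].[H]/N=[CH:4]/[OH:5]`. The steps of its class are taken from two public data sets and computed anew: those in which the same pattern of bonds between the same elements forms, breaks and changes in order. One molecule goes in and two come out, and the drawing shows this single reactant with no acid, base or second partner beside it. The changes all lie among C1, O2, C4 and O5. C4-O2 breaks. C1-O5 breaks. C4-O5 forms, and C1-O2 rises to a double bond. At the saddle point the reacting atoms form a ring of four atoms: C1, O2, C4 and O5. The methyl group on C1, the carbon-nitrogen double bond at C4 and the hydrogen on nitrogen are drawn the same on both sides. O5 keeps its hydrogen in the drawing, and every other hydrogen also stays on its atom, so this equation has no proton transfer in it. The new carbonyl group belongs to acetaldehyde, `C[CH:1]=[O:2]`, with O2 as its oxygen on C1. The other product, `[H]/N=[CH:4]/[OH:5]`, has C4 bearing the hydroxyl oxygen O5 in place of O2. The geometries come from B3LYP-D3(BJ)/def2-SVP; the barriers, electronic energies in the gas phase, count from the minimum at the reactant end of the path. Between M06-2X/def2-TZVP and ωB97M-V/def2-TZVP this step's barrier moves by -2.8 kcal/mol: from 70.9 kcal/mol to 68.1 kcal/mol. Among the 112 steps of its class computed alike the median move is -3.6 kcal/mol; between -5.0 kcal/mol and -2.8 kcal/mol lie eight of ten: this step lies at the upper edge of that span. For a next step of this class computed alike: add the class's median to the barrier at M06-2X/def2-TZVP and allow for 1.4 kcal/mol: in eight of ten or more of these steps the sum lay that near the barrier at ωB97M-V/def2-TZVP. On this step itself 70.9 kcal/mol with the median added gives 67.3 kcal/mol, 0.8 kcal/mol from the 68.1 kcal/mol at ωB97M-V/def2-TZVP: within that allowance; with nothing added the two barriers lie 2.8 kcal/mol apart; this step is itself among the 112 steps counted.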